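`CC(=O)OC[C:1]1=[CH:5][CH:4]=[CH:8][C:6](C)(C)[S:7]1`

Bonds to break, bonds to make: S7-C6 is the one to break, and you can read it straight off the drawing, `CC(=O)OC[C:1]1=[CH:5][CH:4]=[CH:8][C:6](C)(C)[S:7]1>>CC(=O)OC[C:1](/[CH:5]=[CH:4]\[CH:8]=[C:6](C)C)=[S:7]`. As drawn, from left to right, this step is a six-electron ring opening of a 2H-thiopyran, in which the bond from sulfur to the saturated ring carbon breaks, to an open-chain thiocarbonyl compound with a cis middle double bond. What do you have in the reactant? You have a six-membered ring of S7, C1, C5, C4, C8 and C6, with double bonds drawn at C1-C5 and C4-C8. C6 is the saturated carbon: it carries two methyl groups and is joined to S7 and C8. C1 is the other neighbour of S7, and it bears a methylene group carrying an acetate ester. C5, C4 and C8 each bear one hydrogen. And what has to be made? No pair of atoms gets a new link here, so all the making lies in bonds already drawn. S7-C1 rises to a double bond. C4-C5 rises to a double bond, and C6-C8 rises to a double bond as well. C5-C1 drops to a single bond, and C8-C4 drops to a single bond. What is new in the product? You now have an open chain, and S7 is a thiocarbonyl sulfur bound to C1 alone. C6 ends the chain as a carbon with two methyl groups, doubly bonded to C8. The two barriers told here count from the reactant at its lowest located minimum; in this class one molecule passes through the saddle point; all at B3LYP-D3(BJ)/def2-SVP, geometries and harmonic frequencies too, as an ideal gas at 298.15 K and 1 atm. Zero-point energy, thermal enthalpy and entropy all change on the way up; the first two changes, and minus the temperature times the third, make the electronic barrier a free energy of activation. The electronic barrier of this step, 24.5 kcal/mol, becomes 22.4 kcal/mol in free energy: the correction amounts to -2.1 kcal/mol. A lone molecule gives up neither its translation nor much of its rotation on the way up, so the entropy term stays small: -0.8 kcal/mol. 290 of this class's steps give a median correction of -1.6 kcal/mol; their middle four fifths span -2.0 kcal/mol to -1.2 kcal/mol; the step told here lies under that range. Expect a further step's barrier in free energy to be its electronic barrier less 1.6 kcal/mol, with a margin of 0.4 kcal/mol, as in at least four of five counted steps of the class. For this step the median correction gives 22.9 kcal/mol, the computed barrier 22.4 kcal/mol: a gap of 0.5 kcal/mol, outside the margin. With the geometries unchanged, a better level, ωB97M-V/def2-TZVP, gives this step an electronic barrier of 32.4 kcal/mol.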